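`FC(F)(F)[CH2:1]/[C:10](c1ccccc1)=[CH:5]\[CH:8]=[CH:4]/[CH:3]=[CH2:7]`

Two bonds concern us on the board, H1-C7 and H1-C1, and here they stand in the step as drawn: `FC(F)(F)[CH2:1]/[C:10](c1ccccc1)=[CH:5]\[CH:8]=[CH:4]/[CH:3]=[CH2:7]>>FC(F)(F)/[CH:1]=[C:10](c1ccccc1)/[CH:5]=[CH:8]\[CH:4]=[CH:3]/[CH3:7]`. H1-C7 forms and H1-C1 breaks. Let us read the left side with care. C1 carries H1 and the trifluoromethyl group, C10 carries the phenyl ring, and from C10 a chain runs through C5, C8, C4 and C3 out to the methylene end at C7. On the left the double bonds are C10-C5, C8-C4 and C3-C7. On the right C7 is a methyl carbon holding the former H1. C1-C10, C5-C8 and C4-C3 each rise to a double bond, and C10-C5, C8-C4 and C3-C7 each drop to a single bond.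

The step drawn here, read from left to right, is a [1,7]-sigmatropic hydrogen shift.

The hydrogen travels from one end of the chain to the other, and three questions now stand on the board. How high is the saddle point? What kind of energy are we quoting when we answer? From which point do we start the count?

We fix our terms before we quote anything: the level is ωB97M-V/def2-TZVP//B3LYP-D3(BJ)/def2-SVP in the gas phase and the energies are given in electronic energy, unless something else is named; a barrier is counted from the reactant at its lowest located minimum. The calculation gives us a barrier in electronic energy above the reactant at its lowest located minimum at ωB97M-V/def2-TZVP//B3LYP-D3(BJ)/def2-SVP in the gas phase that comes to 31.4 kcal/mol.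

Now we walk through the kinds of energy, one at a time, starting from this bare electronic number. With the zero-point term included, the board carries a barrier in electronic energy with zero-point energy above the reactant at its lowest located minimum at ωB97M-V/def2-TZVP//B3LYP-D3(BJ)/def2-SVP in the gas phase that comes to 28.5 kcal/mol. Next comes the enthalpy, with a barrier in enthalpy above the reactant at its lowest located minimum at ωB97M-V/def2-TZVP//B3LYP-D3(BJ)/def2-SVP in the gas phase that comes to 27.7 kcal/mol. The free energy of activation is the free energy of the transition state minus that of the reactant, each taken in the same standard state. The harmonic treatment gives a barrier in free energy (harmonic, 1 atm) above the reactant at its lowest located minimum at ωB97M-V/def2-TZVP//B3LYP-D3(BJ)/def2-SVP in the gas phase that comes to 30.2 kcal/mol. At the other standard state we write a barrier in free energy (harmonic, 1 M) above the reactant at its lowest located minimum at ωB97M-V/def2-TZVP//B3LYP-D3(BJ)/def2-SVP in the gas phase that comes to 30.2 kcal/mol. Another treatment of the low modes brings us to a barrier in free energy (low modes after Grimme, 1 atm) above the reactant at its lowest located minimum at ωB97M-V/def2-TZVP//B3LYP-D3(BJ)/def2-SVP in the gas phase that comes to 29.5 kcal/mol. Its companion at the other standard state is a barrier in free energy (low modes after Grimme, 1 M) above the reactant at its lowest located minimum at ωB97M-V/def2-TZVP//B3LYP-D3(BJ)/def2-SVP in the gas phase that comes to 29.5 kcal/mol.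

Now the starting point. This is one molecule rearranging, and every barrier so far stands on the reactant at its lowest located minimum. The path itself begins at a minimum of its own, and the climb from there is a barrier in electronic energy above the minimum at the reactant end of the path at ωB97M-V/def2-TZVP//B3LYP-D3(BJ)/def2-SVP in the gas phase that comes to 25.6 kcal/mol.

Where does the step lead? The path ends with a reaction energy in electronic energy between the minima at the two ends of the path at B3LYP-D3(BJ)/def2-SVP in the gas phase that comes to 0.8 kcal/mol. The step shows a reaction energy in electronic energy between the minima at the two ends of the path at ωB97M-V/def2-TZVP//B3LYP-D3(BJ)/def2-SVP in the gas phase that comes to 1.6 kcal/mol.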